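A forecaster handed this case could see the structures, the bonds that change, the level of theory and the medium, but it could see no number of the calculation. The step as drawn is `O=c1o[cH:5][cH:6][cH:3][c:8]1F.CS[C:2]#[C:9]C>>CS[C:2]1=[C:9](C)[C@:8]2(F)C(=O)O[C@H:5]1[CH:6]=[CH:3]2`. As drawn, from left to right, this step is a Diels-Alder reaction of a 2-pyrone with an alkyne. Partner A is `O=c1o[cH:5][cH:6][cH:3][c:8]1F`, which bears C3, C5, C6 and C8, and partner B is `C[C:9]#[C:2]SC`, which bears C2 and C9.

The ring of partner A holds six atoms, five carbons and the ring oxygen. C5 is bonded to the ring oxygen, C8 bears the fluorine and is bonded to the carbonyl carbon, and C6 and C3 lie between C5 and C8. In partner B, C2 bears the methylthio group and C9 bears the methyl group, with a triple bond joining the two carbons. Two bonds form, C8-C9 and C5-C2. In the product the carbonyl carbon and the ring oxygen link C8 and C5 as a lactone bridge. C3-C6 rises to a double bond, C8-C3 and C6-C5 drop to single bonds, and C9-C2 is drawn as a double bond.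

To the forecaster, the pyrone ring should act as the four-carbon diene and the alkyne as the two-carbon dienophile. The forecaster reasoned that the ring oxygen and the carbonyl should make this diene electron-poor. It reasoned that the alkyne should then be the electron donor. The forecaster argued that the sulfur lone pair should push electron density onto C9, and it inferred that C9 should be the nucleophilic end of the alkyne. The forecaster expected C8-C9 to be the short forming bond at the transition state because C8 should accept that density. It expected C5-C2 to stay long, with sulfur stabilizing the lagging charge near C2. For the height of the path, the forecaster reasoned that an alkyne should be a poorer dienophile than an alkene, and it thought that donation from the thioether and activation by fluorine should lower the cost somewhat. The forecaster expected a central transition state because the new bonds should still be long while the alkyne should only be beginning to bend.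

For the energies of this path, barriers are counted from the complex of the two partners; unless something else is named they are given in electronic energy with zero-point energy, in the gas phase, at ωB97M-V/def2-TZVP//B3LYP-D3(BJ)/def2-SVP. The computed path has a saddle point with a single imaginary frequency of 441i cm-1. The path runs in one stage. The climb to that saddle point comes out as a barrier of 25.7 kcal/mol in electronic energy with zero-point energy above the complex of the two partners at ωB97M-V/def2-TZVP//B3LYP-D3(BJ)/def2-SVP in the gas phase. The blind forecast of 25.0 kcal/mol for the barrier in electronic energy with zero-point energy above the complex of the two partners at ωB97M-V/def2-TZVP//B3LYP-D3(BJ)/def2-SVP in the gas phase was 0.7 kcal/mol too low, which counts as a hit. The overall balance of the step is a reaction energy in electronic energy with zero-point energy between the minima at the two ends of the path at ωB97M-V/def2-TZVP//B3LYP-D3(BJ)/def2-SVP in the gas phase that comes to -30.8 kcal/mol.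

The frontier orbitals come next. Partner B has the HOMO of partner B at -5.8 eV at B3LYP-D3(BJ)/def2-SVP, and partner A has the LUMO of partner A at -2.0 eV at B3LYP-D3(BJ)/def2-SVP. The gap from the HOMO of partner B to the LUMO of partner A at B3LYP-D3(BJ)/def2-SVP, 3.8 eV, is smaller than the gap from the HOMO of partner A to the LUMO of partner B at B3LYP-D3(BJ)/def2-SVP, 6.9 eV.

The geometry of the saddle point is the next question, beginning at the fluorine-bearing carbon. The optimised structure has C8-C9 measuring 2.33 Å at the transition state. The forecast of 2.18 Å for C8-C9 was 0.15 Å too short, which counts as a hit. At the carbon bonded to the ring oxygen, the same structure has C5-C2 measuring 2.15 Å. The forecast of 2.50 Å for C5-C2 was 0.35 Å too long. The forecast that C8-C9 would be the shorter forming bond does not hold. The path then carries on to C8-C9 measuring 1.53 Å at the product end of the path and C5-C2 measuring 1.53 Å.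

How far each bond has come is a matter of bond orders, and here by bond order is meant the Wiberg bond order in the IAO basis, by charge the IAO charge, at B3LYP-D3(BJ)/def2-SVP. The two forming bonds show a C8-C9 bond order of 0.26 at the transition state and a C5-C2 bond order of 0.37. Within the old ring, the saddle point has a C3-C6 bond order of 1.45, a C8-C3 bond order of 1.37 and a C6-C5 bond order of 1.36. Between the alkyne carbons stands a C9-C2 bond order of 2.30. In terms of progress, C8-C9 stands at 28% of its change in bond order, and C5-C2 stands at 37% of its change in bond order. The two forming bonds have made 32% of their change in bond order on average. In the motion across the saddle point, C8-C9 makes up 38% of the stretching of the two forming bonds in the imaginary mode, and C5-C2 makes up 62% of the stretching of the two forming bonds in the imaginary mode. The calculation also yields a synchronicity of 0.85 at the transition state. As to where the saddle point lies along the path, the blind forecast that the transition state would be central does not hold: the saddle point is early.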